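Groups first, straight off the drawing, `C[S@+:9]([CH2-:5])[CH2:1][CH2:2]C#N>>C[S:9][CH3:5].N#C[CH:2]=[CH2:1]`: the cyano group sits on C2, C1 is the methylene next to it, and S9 carries a methyl group besides C5 and C1.

The step drawn here, read from left to right, is an alpha',beta elimination of a free sulfonium ylide over five centres, the ylide carbon taking the beta hydrogen, giving an alkene and a sulfide.

The reactant `[CH2-:5][S@@+:9](C)[CH2:1][CH2:2]C#N` is the ylide: S9 has the formal positive charge and is drawn as a stereocentre, C5 is a methylene with the formal negative charge, and C2 holds H2 plus one other hydrogen. The product side has two neutral molecules. Dimethyl sulfide, `C[S:9][CH3:5]`, contains S9, the methyl group and C5, now itself a methyl group. Acrylonitrile, `[CH2:1]=[CH:2]C#N`, contains C1, C2 and the cyano group. H2 passes from C2 to C5: H2-C5 is the new bond and H2-C2 is lost. C1-S9 breaks, leaving S9 with two carbon partners and no formal charge. C2-C1 rises to a double bond, with C1 as the methylene end of the alkene.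

By reaction energy is meant the difference between the separate, relaxed molecules of the two sides; electronic energies in the gas phase are used throughout; only the level of the energy changes: the geometries are those of B3LYP-D3(BJ)/def2-SVP. At B3LYP-D3(BJ)/def2-SVP this step's reaction energy is -31.1 kcal/mol; at B3LYP-D3(BJ)/def2-TZVP it is -28.7 kcal/mol: the reaction energy shifts by +2.4 kcal/mol. Among the 50 steps counted for this class, the median shift is +2.0 kcal/mol and eight of ten fall between +0.7 kcal/mol and +2.6 kcal/mol; this step, one of those counted, lies inside that span. On a further step of the class, the class's rule gives its reaction energy at B3LYP-D3(BJ)/def2-TZVP as the one at B3LYP-D3(BJ)/def2-SVP plus 2.0 kcal/mol, usually to within 1.3 kcal/mol (how far the span above reaches from its median); that margin is on the change of level alone. Worked on this step, -31.1 kcal/mol plus 2.0 kcal/mol makes -29.1 kcal/mol; at B3LYP-D3(BJ)/def2-TZVP the calculation gives -28.7 kcal/mol; the difference, 0.4 kcal/mol, is inside the margin.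

How often such an estimate holds was counted on some computed cases of the class; for further cases it may hold less often.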